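Take the bonds that have to be made in `Fc1ccc([C:5]#[N+:3][O-:1])cc1.CC[C:4]#[CH:8]>>CC[c:4]1[c:5](-c2ccc(F)cc2)[n:3][o:1][cH:8]1`: C5-C4 forms and O1-C8 forms. Now read the labels off the left side with me. C5 carries the benzene ring with its fluorine and is bonded to N3, and N3, with a formal positive charge, is bonded to O1, which has the formal negative charge. C5 and O1 are thus the two ends of a chain of three atoms. On the alkyne, C4 carries the ethyl group and C8 carries the hydrogen. How big is the ring in the product? Count C4, C5, N3, O1 and C8, and you have five atoms.

As drawn, from left to right, this step is a 1,3-dipolar cycloaddition of a nitrile oxide to an alkyne.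

Where was the saddle point found? At B3LYP-D3(BJ)/def2-SVP: the saddle point and the minima on both sides were optimised there, and every other level you meet in this case is a single point on those geometries. Two questions stay open. How high is the barrier at the geometry's own level, and what does each other level give for this saddle point?

Now you need energies. The setting, unless another is named: electronic energy, B3LYP-D3(BJ)/def2-SVP, the gas phase, with a barrier measured from the separated molecules. For the geometry's own level, the calculation finds a barrier that comes to 12.1 kcal/mol in electronic energy above the separated molecules at B3LYP-D3(BJ)/def2-SVP in the gas phase. Between the two sides of the step stands a reaction energy of -78.5 kcal/mol in electronic energy between the separate, relaxed molecules of the two sides at B3LYP-D3(BJ)/def2-SVP in the gas phase.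

What does M06-2X/6-31G(d) make of this saddle point? On those geometries you get a barrier that comes to 15.6 kcal/mol in electronic energy above the separated molecules at M06-2X/6-31G(d)//B3LYP-D3(BJ)/def2-SVP in the gas phase, with a reaction energy of -85.9 kcal/mol in electronic energy between the separate, relaxed molecules of the two sides at M06-2X/6-31G(d)//B3LYP-D3(BJ)/def2-SVP in the gas phase beside it. In electronic energy in the gas phase, the change from B3LYP-D3(BJ)/def2-SVP to M06-2X/6-31G(d)//B3LYP-D3(BJ)/def2-SVP raises the barrier, counted from the separated molecules, by 3.5 kcal/mol.

Keep that name and change the basis set: what about M06-2X/def2-TZVP? Here you have a barrier that comes to 19.5 kcal/mol in electronic energy above the separated molecules at M06-2X/def2-TZVP//B3LYP-D3(BJ)/def2-SVP in the gas phase, and with it a reaction energy of -77.1 kcal/mol in electronic energy between the separate, relaxed molecules of the two sides at M06-2X/def2-TZVP//B3LYP-D3(BJ)/def2-SVP in the gas phase. In electronic energy in the gas phase, the change from B3LYP-D3(BJ)/def2-SVP to M06-2X/def2-TZVP//B3LYP-D3(BJ)/def2-SVP raises the barrier, counted from the separated molecules, by 7.4 kcal/mol.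

Turn to the next name, ωB97X-D/def2-SVP. On the same geometries it carries a barrier that comes to 15.5 kcal/mol in electronic energy above the separated molecules at ωB97X-D/def2-SVP//B3LYP-D3(BJ)/def2-SVP in the gas phase, alongside a reaction energy of -85.0 kcal/mol in electronic energy between the separate, relaxed molecules of the two sides at ωB97X-D/def2-SVP//B3LYP-D3(BJ)/def2-SVP in the gas phase. In electronic energy in the gas phase, the change from B3LYP-D3(BJ)/def2-SVP to ωB97X-D/def2-SVP//B3LYP-D3(BJ)/def2-SVP raises the barrier, counted from the separated molecules, by 3.4 kcal/mol.

Change the basis set once more, to ωB97X-D/6-311+G(d,p). On those geometries you now read a barrier that comes to 16.5 kcal/mol in electronic energy above the separated molecules at ωB97X-D/6-311+G(d,p)//B3LYP-D3(BJ)/def2-SVP in the gas phase, next to a reaction energy of -79.7 kcal/mol in electronic energy between the separate, relaxed molecules of the two sides at ωB97X-D/6-311+G(d,p)//B3LYP-D3(BJ)/def2-SVP in the gas phase. In electronic energy in the gas phase, the change from B3LYP-D3(BJ)/def2-SVP to ωB97X-D/6-311+G(d,p)//B3LYP-D3(BJ)/def2-SVP raises the barrier, counted from the separated molecules, by 4.4 kcal/mol.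

One name remains, PBE0-D3(BJ)/def2-TZVP. What does it give? On those geometries it has a barrier that comes to 14.3 kcal/mol in electronic energy above the separated molecules at PBE0-D3(BJ)/def2-TZVP//B3LYP-D3(BJ)/def2-SVP in the gas phase, together with a reaction energy of -81.9 kcal/mol in electronic energy between the separate, relaxed molecules of the two sides at PBE0-D3(BJ)/def2-TZVP//B3LYP-D3(BJ)/def2-SVP in the gas phase. In electronic energy in the gas phase, the change from B3LYP-D3(BJ)/def2-SVP to PBE0-D3(BJ)/def2-TZVP//B3LYP-D3(BJ)/def2-SVP raises the barrier, counted from the separated molecules, by 2.2 kcal/mol.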